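Problem: for the step `[H]/N=C(/[CH:5]=[O:2])[C:7](O)([OH:4])[C:8](N)=O>>[H]/N=C(/[CH:5]([OH:2])[C:8](N)=O)[C:7](O)=[O:4]`, how high is the barrier, and which of the two carbon-carbon bonds that change is further along at the transition state? The convention for the answer is this: unless something else is named, an energy here is an electronic energy at B3LYP-D3/TZVP in the gas phase, and a barrier is counted from the reactant as the data set optimised it on its own. The energies are the RGD1 data set's own, at B3LYP-D3/TZVP; the set assigned the saddle point to this reaction with a trained classifier and reports no path followed from it at a DFT level; bond orders and charges are ours, at B3LYP-D3(BJ)/def2-SVP on the data set's geometries.

Solution. Read the drawn structures side by side. In the reactant, C7 carries two hydroxyl groups and the amide carbon C8, and the aldehyde carbon C5 sits on the same imine carbon as C7. In the product, C8 is bonded to C5, O2 bears the former H4, and C7 belongs to a carboxylic acid group. Four bonds are therefore made or unmade: C5-C8 forms, O2-H4 forms, C7-C8 breaks and O4-H4 breaks. In addition C7-O4 rises to a double bond and C5-O2 drops to a single bond. The reacting atoms H4, O4, C7, C8, C5 and O2 form a ring of six atoms at the transition state.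

What should a solver expect from this alone? The forecaster reasoned that the amide carbon must shift between two carbons held by one imine carbon, and it reasoned that this carbon frame of four atoms would be costly. The forecaster thought that the two transfers should help each other. In the forecaster's view, O4 would push out C8 as it gives up H4, and C5 would capture the departing group as O2 takes up the proton. The forecaster argued that a neutral reorganisation of this kind should still be expensive, since a strong carbon-carbon bond would be breaking while the new one would be incomplete. The new carbon-carbon bond was expected to be still long at the saddle point, and the proton was expected to sit roughly in the middle between its two oxygens.

Now the height of the climb. The calculation gives a barrier of 46.7 kcal/mol in electronic energy at B3LYP-D3/TZVP in the gas phase (above the reactant as the data set optimised it on its own). On this quantity, the blind forecast of 43.0 kcal/mol for the barrier in electronic energy at B3LYP-D3/TZVP in the gas phase (above the reactant as the data set optimised it on its own) came out 3.7 kcal/mol too low. For the two sides, the calculation gives a reaction energy of -17.6 kcal/mol in electronic energy at B3LYP-D3/TZVP in the gas phase (between the molecules of the two sides, each as the data set optimised it on its own). The back reaction faces a reverse barrier of 64.2 kcal/mol in electronic energy at B3LYP-D3/TZVP in the gas phase (above the product as the data set optimised it on its own).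

Next the geometry of the six-atom ring. The calculation places C5-C8 at 2.39 Å and O2-H4 at 1.48 Å and C7-C8 at 2.43 Å and O4-H4 at 1.05 Å at the transition state. On the new carbon-carbon contact, the forecast of 2.15 Å for C5-C8 came out 0.24 Å too short. On the proton, the forecast of 1.25 Å for O2-H4 came out 0.23 Å too short.

The second question asks how far each carbon-carbon bond has come, which calls for bond orders: charges are IAO charges and bond orders are Wiberg bond orders in the IAO basis, at B3LYP-D3(BJ)/def2-SVP on the data set's geometries. The calculation finds C7-C8 with a bond order of 0.15 at the transition state and C5-C8 with a bond order of 0.19. As shares of the whole change, C7-C8 stands at 83% of its change in bond order, and C5-C8 stands at 21% of its change in bond order. For the pair asked about, at the transition state, C5-C8 is less advanced than C7-C8. The two bonds to H4 can be read in the same terms: O4-H4 stands at 30% of its change in bond order at the transition state, and O2-H4 stands at 30% of its change in bond order. Over the four bonds, on average the four forming and breaking bonds stand at 41% of their change in bond order, and this is a central transition state.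

The answer: a barrier of 46.7 kcal/mol in electronic energy at B3LYP-D3/TZVP in the gas phase (above the reactant as the data set optimised it on its own); C7-C8 further along than C5-C8 at the transition state.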